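The bonds that have to be made and broken carry the atom labels of `C[C:5](=[O:6])[C:3](c1cccnc1)=[C:8]=[O:2].CO[C:9]#[CH:7]>>CO[c:9]1[o:6][c:5](C)[c:3](-c2cccnc2)[c:8](=[O:2])[cH:7]1`. As drawn, from left to right, this step is a [4+2] cycloaddition of an alpha-oxoketene with an alkyne to a 4H-pyran-4-one. The left side holds two molecules. In the alpha-oxoketene, C3 carries a pyridyl group, attached through a carbon of the pyridine ring. The same atom is part of the ketene unit, which consists of the double bonds C3-C8 and C8-O2. The acetyl group on C3 supplies the double bond O6-C5, with a methyl group on C5, and the single bond C5-C3 ties it to the ketene unit. The alkyne is a terminal one: the triple bond C9-C7 has a methoxy group on C9 and a hydrogen on C7. The right side holds one molecule, a six-membered ring with one ring oxygen and a carbonyl group on a ring carbon, and it contains every atom of both molecules on the left. Four ring atoms come from the alpha-oxoketene and two from the alkyne. O6-C9 is a new bond, from the acetyl oxygen to the alkyne carbon with the methoxy group. C8-C7 is a new bond, from the ketene carbon to the alkyne carbon with the hydrogen. No pair of atoms bonded on the left is separated on the right. O6-C5 drops to a single bond, C5-C3 rises to a double bond, C3-C8 drops to a single bond, and the triple bond C9-C7 becomes a double bond. The level is B3LYP-D3(BJ)/def2-SVP in the gas phase, for geometries and harmonic frequencies too; throughout this class two molecules become one; both reaction energies are differences between the separate, relaxed molecules of the two sides, product side less reactant side. A correction of +5.6 kcal/mol leads from this step's reaction energy of -76.9 kcal/mol in electronic energy to -71.3 kcal/mol with zero-point energy. Zero-point energy is what vibrations hold even at absolute zero; one molecule made from two has more vibrations than the two had together. For the 22,029 computed steps of whatever class in which two molecules become one, the largest with 28 non-hydrogen atoms, the corrections centre on a median of +4.5 kcal/mol, with four in five between +3.4 kcal/mol and +5.6 kcal/mol; for a similar step of a class not counted here: add 4.5 kcal/mol to its electronic reaction energy; margin 1.1 kcal/mol. That count is mostly of cycloadditions, though, and a whole class of any kind can lie outside its margin. The 277 steps counted for this class have their median correction at +5.6 kcal/mol, and four in five of the corrections lie between +5.1 kcal/mol and +6.2 kcal/mol; this step's own correction lies inside that range. The class's rule gives a further step's reaction energy with zero-point energy as its electronic reaction energy plus 5.6 kcal/mol, give or take 0.6 kcal/mol (how far that range reaches from its median); neither margin says how accurate a reaction energy is at this level: each measures the spread of the correction. On this step, by the count of molecules alone, -76.9 kcal/mol plus 4.5 kcal/mol gives -72.4 kcal/mol, 1.1 kcal/mol from the computed -71.3 kcal/mol: inside the count's margin of 1.1 kcal/mol. The class's rule on this step: -76.9 kcal/mol plus 5.6 kcal/mol gives -71.3 kcal/mol, which is the computed value to the tenth; here the class's rule comes nearer.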